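Notes to self: in `C[C:5]1=[C:3](OC(C)C)[CH2:1][N:9]=[N:6][CH2:4]1` an isopropoxy group sits on C3 and a methyl group on C5. The reaction as drawn: `CC(C)O[C:3]1=[C:5](C)[CH2:4][N:6]=[N:9][CH2:1]1>>CC(C)O[C:3]([C:5](C)=[CH2:4])=[CH2:1].[N:9]#[N:6]`. The step drawn here, read from left to right, is a retro-Diels-Alder loss of dinitrogen from a 3,6-dihydropyridazine to a diene. On the left stands one molecule, a six-membered ring with two neighbouring nitrogens joined by a double bond. C1 and C4 are its two methylene carbons, each with two hydrogens and no substituent. On the right stand two molecules, the open-chain diene `[CH2:4]=[C:5](C)[C:3](=[CH2:1])OC(C)C` and dinitrogen `[N:9]#[N:6]`. Two bonds break, C1-N9 and C4-N6, which opens the ring at both of its carbon-nitrogen links and frees the nitrogen pair from carbon. No pair of atoms that was unbonded in the ring is joined on the product side; what is new there lies in bonds that were already present. C1-C3 rises to a double bond, and C5-C4 rises to a double bond. C3-C5 drops to a single bond, now the link between those two double bonds. N6-N9, double in the ring, is the triple bond of dinitrogen. In the diene the isopropoxy group stands on one double bond and the methyl group on the other, with C1 and C4 as the two methylene ends.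

The class is one in which one molecule becomes two; geometries, harmonic frequencies and energies are all computed at B3LYP-D3(BJ)/def2-SVP in the gas phase; both reaction energies are differences between the separate, relaxed molecules of the two sides, product side less reactant side. This step has an electronic reaction energy of -33.3 kcal/mol; with zero-point energy it stands at -36.8 kcal/mol: a correction of -3.5 kcal/mol. Zero-point energy is what vibrations hold even at absolute zero; one molecule ends as two, so some vibrations have turned into free motion, and the product side holds less zero-point energy. Taking every class together, over 8,144 computed steps in which one molecule becomes two, none larger than 24 non-hydrogen atoms, -3.8 kcal/mol is the median correction, and from -5.0 kcal/mol to -2.4 kcal/mol lie four in five; without a class to go by, the estimate is the electronic reaction energy less 3.8 kcal/mol, give or take 1.4 kcal/mol. In this class by itself 345 steps are counted: a median correction of -4.0 kcal/mol, with four in five from -4.3 kcal/mol to -3.7 kcal/mol; this step's own correction lies over that range. For a further step of the class: take 4.0 kcal/mol off its electronic reaction energy to obtain the one with zero-point energy; margin 0.3 kcal/mol, that range's farthest reach from its median; both margins are on the correction between the two kinds of energy, neither on the level's own error. This step by the coarser rule: -37.1 kcal/mol, against -36.8 kcal/mol from the calculation, a gap of 0.3 kcal/mol, inside that rule's margin of 1.4 kcal/mol. The class's rule, worked likewise: -33.3 kcal/mol less 4.0 kcal/mol gives -37.3 kcal/mol, 0.5 kcal/mol from the computed -36.8 kcal/mol, outside the class's margin of 0.3 kcal/mol; of the two the rule by the count of molecules lands nearer. B3LYP-D3(BJ)/def2-SVP puts this step's electronic reaction energy too high: on the same geometries ωB97M-V/def2-TZVP gives -38.7 kcal/mol.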